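Note to self: start from the drawing. The reaction is `CCCC[c:1]1[n:5][n:9][n:3](C)[n:2]1>>CCCC[C:1]#[N+:2][N-:3]C.[N:5]#[N:9]`. A butyl chain sits on C1 and a methyl group sits on N3, and these are the two ring atoms that carry substituents. As drawn, from left to right, this step is a loss of dinitrogen from a 2-substituted tetrazole to a nitrile imine. The reactant, `CCCC[c:1]1[n:5][n:9][n:3](C)[n:2]1`, is a five-membered ring of one carbon and four nitrogens. Going round it, the atoms run C1, N5, N9, N3, N2. N5 and N9 are neighbours, and neither carries a substituent. C1-N5 breaks. N3-N9 breaks. Those are the two bonds that break, and no bond forms. The ring opens and N5 and N9 leave as a molecule of their own. That small product is dinitrogen, `[N:5]#[N:9]`. In it, N9-N5 rises to a triple bond. The other product, `CCCC[C:1]#[N+:2][N-:3]C`, is an open chain running from C1 through N2 to N3. C1-N2 rises to a triple bond. N2 carries a formal positive charge and N3 a formal negative charge, on neighbouring atoms. The level is B3LYP-D3(BJ)/def2-SVP throughout, and the kind of energy is electronic; the zero of every barrier is the reactant at its lowest located minimum; every structure stays as optimised in the gas phase; a solvent model changes the energy alone. From a conductor-like polarizable continuum model of acetonitrile to the SMD (solvation model based on density) continuum model of acetonitrile this step's barrier goes from 47.0 kcal/mol to 47.5 kcal/mol: the change of model shifts the barrier by +0.5 kcal/mol. Across the 274 steps counted in this class, the barrier shifts by a median of +1.1 kcal/mol, in eight of ten steps by +0.7 kcal/mol to +1.3 kcal/mol; this step, itself counted, lies below that span. Should a further step of the class come up, the estimate of the barrier in the SMD model of acetonitrile is the value in the conductor-like model of acetonitrile plus 1.1 kcal/mol, plus or minus 0.4 kcal/mol, the span's greatest distance from the median; no error of a continuum model is in that margin, only the spread of the shift. Taking this step as the case, 47.0 kcal/mol plus 1.1 kcal/mol is 48.1 kcal/mol, and the calculation in the SMD model of acetonitrile has 47.5 kcal/mol; the gap, 0.6 kcal/mol, lies outside the margin; the barrier in the conductor-like model of acetonitrile, left as it is, lies 0.5 kcal/mol from the value computed in the SMD model of acetonitrile: nearer than the rule's estimate.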